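Reading the drawing before anything else. On the diene `C[C:3]1=[CH:6][CH:1]=[CH:9]C1`, the end C3 carries a methyl group, the other end C9 carries a hydrogen, and a methylene group links the two ends to close a five-membered ring. On the alkyne `C[C:5]#[C:4]C#N`, C5 carries a methyl group and C4 carries the cyano group.

Two ways to join them. The ortho path is `C[C:3]1=[CH:6][CH:1]=[CH:9]C1.C[C:5]#[C:4]C#N>>C[C@@:3]12C[C@@H:9]([CH:1]=[CH:6]1)[C:5](C)=[C:4]2C#N`: C3-C4 and C9-C5 form. The meta path is `C[C:3]1=[CH:6][CH:1]=[CH:9]C1.C[C:5]#[C:4]C#N>>C[C@@:3]12C[C@@H:9]([CH:1]=[CH:6]1)[C:4](C#N)=[C:5]2C`: C3-C5 and C9-C4 form. In the ortho product `C[C:5]1=[C:4](C#N)[C@@:3]2(C)[CH:6]=[CH:1][C@@H:9]1C2`, the cyano-bearing C4 is bonded to C3. In the meta product `C[C:5]1=[C:4](C#N)[C@@H:9]2[CH:1]=[CH:6][C@@:3]1(C)C2`, the methyl-bearing C5 sits on C3. Either way two bonds form, C6-C1 rises to a double bond, C3-C6 and C1-C9 drop to single bonds, and the triple bond between C4 and C5 ends up double. In each path the reacting atoms form a ring of six atoms at the transition state.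

From the structures the forecaster reasoned that the methyl group on C3 would push electron density along the diene. It thought that C9 would then be the more nucleophilic end. The forecaster argued that the cyano group would leave C5 the more electrophilic alkyne carbon. Pairing those two ends should give C9-C5 and C3-C4, the ortho pairing. The forecaster judged that the meta path would bring the two methyl groups onto one forming bond, C3-C5. The forecaster expected that the ortho path would have the lower barrier.

The setting, unless another is named: electronic energy, ωB97M-V/def2-TZVP//B3LYP-D3(BJ)/def2-SVP, the gas phase, with a barrier measured from the separated molecules. The blind forecast that the ortho path would have the lower barrier does not hold: the barrier in electronic energy above the separated molecules at ωB97M-V/def2-TZVP//B3LYP-D3(BJ)/def2-SVP in the gas phase on the meta path, 18.6 kcal/mol, and that on the ortho path, 19.0 kcal/mol, are about the same.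

Now the transition states, and how far each new bond has come. By bond order is meant the Wiberg bond order in the IAO basis, by charge the IAO charge, at B3LYP-D3(BJ)/def2-SVP. On the ortho path, C3-C4 stands at 16% of its change in bond order at the ortho transition state, and C9-C5 stands at 49% of its change in bond order. At the ortho transition state, C9-C5 is further along than C3-C4. On the meta path, C3-C5 stands at 34% of its change in bond order at the meta transition state, and C9-C4 stands at 29% of its change in bond order. For the position along the path, the transition state is early in both paths.

Back to the two saddle points as a pair. The barrier in electronic energy above the separated molecules at ωB97M-V/def2-TZVP//B3LYP-D3(BJ)/def2-SVP in the gas phase of the ortho path and that of the meta path lie 0.4 kcal/mol apart, which counts as about the same. The meta path and the ortho path lie too close to name a winner.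

Next, the charges, one atom at a time. For the diene end with the methyl group, the charge on C3 at the meta transition state, 0.04 e, is more negative than that at the ortho transition state, 0.07 e. For the diene end with the hydrogen, the charge on C9 at the meta transition state, -0.10 e, and that at the ortho transition state, -0.11 e, are about the same. On the alkyne carbons, the ortho saddle point carries -0.14 e on C4 at the ortho transition state and 0.03 e on C5. The meta saddle point carries -0.12 e on C4 at the meta transition state and 0.01 e on C5.

On the product side, the reaction energy in electronic energy between the separate, relaxed molecules of the two sides at ωB97M-V/def2-TZVP//B3LYP-D3(BJ)/def2-SVP in the gas phase on the meta path, -37.8 kcal/mol, and that on the ortho path, -38.3 kcal/mol, are about the same.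

One pair of numbers remains, from the level of the geometries: the barrier in electronic energy above the separated molecules at B3LYP-D3(BJ)/def2-SVP in the gas phase on the ortho path, 11.3 kcal/mol, is lower than that on the meta path, 14.0 kcal/mol.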